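How far does the barrier of this step depend on the calculation behind it, and what do I allow for on a next step of its class?

Start with the drawing, `C[C:5]1=[CH:4][CH2:8][CH2:3][CH:2]=[C:12]1F.N#C/[CH:13]=[CH:7]\C#N>>C[c:5]1[cH:4][cH:8][cH:3][cH:2][c:12]1F.N#C[CH2:13][CH2:7]C#N`, and with the groups beside the reacting atoms.

The step drawn here, read from left to right, is a transfer of two hydrogens from a dihydroarene to an alkene, drawn as one step.

The dihydroarene is a six-membered carbon ring with two neighbouring methylene carbons, C8 and C3, and neither bears a group beyond its two hydrogens. Next to them stand C4 and C2. C4 is double-bonded to C5, which bears the methyl group, and C2 is double-bonded to C12, which bears the fluorine. C5 and C12 are joined in the ring. The alkene carbons C13 and C7 each bear one hydrogen and one cyano group, and the two cyano groups are cis as drawn.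

Two bonds break, H8-C8 and C3-H3, and two form, H8-C13 and H3-C7. C13-C7 drops to a single bond. C8-C3, C8-C4 and C3-C2 gain double-bond character. What is new is a benzene ring, in which C8 and C3 each bear one hydrogen, and a saturated chain, in which C13 and C7 each bear two hydrogens and a cyano group.

Barriers from the separated molecules, in electronic energy, in the gas phase, on geometries optimised at B3LYP-D3(BJ)/def2-SVP.

At M06-2X/def2-TZVP this step's barrier is 29.6 kcal/mol, at ωB97M-V/def2-TZVP 31.0 kcal/mol: a move by +1.4 kcal/mol.

Computed alike, 50 steps of its class show a median move of +1.3 kcal/mol; between +0.9 kcal/mol and +1.7 kcal/mol fall eight of ten moves: this step lies inside that span.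

For a next step computed alike, put the ωB97M-V/def2-TZVP barrier at the M06-2X/def2-TZVP barrier plus the class's median, allowance 0.4 kcal/mol: eight of ten or more of the steps counted came within the allowance.

Taken as it is, this step's barrier at M06-2X/def2-TZVP misses the one at ωB97M-V/def2-TZVP by 1.4 kcal/mol; adding the median gives 30.9 kcal/mol and leaves 0.1 kcal/mol: within the allowance.

The 50 steps counted do not include this step.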